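In `N#CC[N:3]=[N+:8]=[N-:5].C1CC1[C:7]#[CH:2]>>N#CC[n:3]1[n:8][n:5][cH:2][c:7]1C1CC1`, the bonds that have to be made are N3-C7 and N5-C2. The step drawn here, read from left to right, is a 1,3-dipolar cycloaddition of an azide to an alkyne. The azide `N#CC[N:3]=[N+:8]=[N-:5]` is a chain of three nitrogen atoms, N3, N8 and N5, drawn with a positive formal charge on the central N8 and a negative formal charge on the terminal N5. Its other end, N3, carries a methylene group, and that methylene group carries a cyano group. The alkyne `[CH:2]#[C:7]C1CC1` is terminal: C2 bears one hydrogen atom, and C7 bears a cyclopropyl group, a three-membered carbocycle. N3-C7 joins the two substituted reacting atoms, and N5-C2 joins the unsubstituted end of the azide to the carbon with the hydrogen atom. C7-C2 is drawn as a triple bond in the alkyne and N8-N5 as a double bond in the azide. The product `N#CC[n:3]1[n:8][n:5][cH:2][c:7]1C1CC1` holds a new five-membered ring of N3, N8, N5, C2 and C7, free of formal charges, with the methylene group on N3, the cyclopropyl group on C7, the hydrogen atom on C2 and no substituent on N5. The two barriers are taken from the separated molecules; one level serves throughout, B3LYP-D3(BJ)/def2-SVP in the gas phase, for geometries and harmonic frequencies too; in this class two molecules meet at the saddle point. A barrier with zero-point energy is the electronic barrier plus the change in the energy that vibrations retain at absolute zero. A correction of +0.6 kcal/mol leads from this step's barrier of 12.0 kcal/mol in electronic energy to 12.6 kcal/mol with zero-point energy. Counted over 177 of the class's steps, the correction has a median of +0.7 kcal/mol; the middle four fifths reach from +0.5 kcal/mol to +0.9 kcal/mol; the step told here lies inside that range. Adding 0.7 kcal/mol to the electronic barrier of each of these steps gave the one with zero-point energy to within 0.2 kcal/mol in at least four cases in five: the margin to keep. This step's own sum, 12.7 kcal/mol, misses the computed 12.6 kcal/mol by 0.1 kcal/mol: inside the margin.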